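Notes to self on this step, starting with what is drawn: `C[CH:5]=[N+:9]=[N-:6].CC[C:7]#[CH:8]>>CC[C:7]1=[CH:8][N:6]=[N:9][C@H:5]1C`. In the diazo compound, C5 carries a methyl group and one hydrogen, and N9 sits between C5 and the terminal N6. In the alkyne, C7 carries an ethyl group and C8 carries a hydrogen. As drawn, from left to right, this step is a 1,3-dipolar cycloaddition of a diazo compound to an alkyne. Two bonds form, C5-C7 and N6-C8. The product ring has five atoms: C5, C7, C8, N6 and N9. C5-N9 drops to a single bond, and C7-C8 drops to a double bond. In the ring, C5 still holds its methyl group and C7 its ethyl group.

How high should the climb be? The forecaster reasoned that neither partner carried an activating group. The forecaster thought the frontier orbital gap would be moderate. It expected the barrier to sit somewhat above that of an electron-poor alkyne. The forecaster reasoned that the carbon end of the diazo compound would be the nucleophilic end. It expected that end to prefer the terminal alkyne carbon. It judged the drawn orientation to be the slightly less favored one. The forecaster argued that this orientation should add to the barrier. It expected the substitution on C5 and C7 to add a little more.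

And the overall energy change? The forecaster reasoned that a carbon-carbon pi bond and some nitrogen-nitrogen pi character would be traded for two new single bonds. It expected the product to gain a conjugated system of nitrogen-nitrogen and carbon-carbon double bonds. The forecaster concluded that the reaction energy should be negative.

Convention for everything below: unless the sentence names something else, read every energy as electronic energy at ωB97M-V/def2-TZVP on geometries from B3LYP-D3(BJ)/def2-SVP in the gas phase and every barrier as measured from the separated molecules. The calculation arrives at a barrier of 16.0 kcal/mol at ωB97M-V/def2-TZVP//B3LYP-D3(BJ)/def2-SVP in the gas phase, in electronic energy, above the separated molecules. The blind forecast of 20.0 kcal/mol for the barrier in electronic energy above the separated molecules at ωB97M-V/def2-TZVP//B3LYP-D3(BJ)/def2-SVP in the gas phase came out 4.0 kcal/mol too high.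

Now the level of theory, same saddle point throughout. Keeping the structures of the saddle point and of the minima on both sides as B3LYP-D3(BJ)/def2-SVP gave them, the barrier in electronic energy above the separated molecules in the gas phase is 12.9 kcal/mol at B3LYP-D3(BJ)/def2-SVP, 17.5 kcal/mol at B3LYP/6-31G(d), 14.9 kcal/mol at B3LYP-D3(BJ)/def2-TZVP, 15.6 kcal/mol at M06-2X/6-311+G(d,p) and 16.0 kcal/mol at ωB97M-V/def2-TZVP. Taking each level in turn against the one that made the geometries, from B3LYP-D3(BJ)/def2-SVP to B3LYP/6-31G(d)//B3LYP-D3(BJ)/def2-SVP the barrier, counted from the separated molecules, rises by 4.6 kcal/mol; both barriers are in electronic energy in the gas phase. Next, from B3LYP-D3(BJ)/def2-SVP to B3LYP-D3(BJ)/def2-TZVP//B3LYP-D3(BJ)/def2-SVP the barrier, counted from the separated molecules, rises by 2.0 kcal/mol; both barriers are in electronic energy in the gas phase. Then from B3LYP-D3(BJ)/def2-SVP to M06-2X/6-311+G(d,p)//B3LYP-D3(BJ)/def2-SVP the barrier, counted from the separated molecules, rises by 2.7 kcal/mol; both barriers are in electronic energy in the gas phase.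

Continuum solvent comes last. Going from the gas phase to a conductor-like polarizable continuum model of acetonitrile at B3LYP-D3(BJ)/def2-SVP, in electronic energy, raises the barrier, counted from the separated molecules, by 1.1 kcal/mol. Next, going from the gas phase to the SMD (solvation model based on density) continuum model of acetonitrile at B3LYP-D3(BJ)/def2-SVP, in electronic energy, moves the barrier, counted from the separated molecules, by 0.6 kcal/mol: the two values count as about the same. Then going from the gas phase to a conductor-like polarizable continuum model of toluene at B3LYP-D3(BJ)/def2-SVP, in electronic energy, moves the barrier, counted from the separated molecules, by 0.7 kcal/mol: the two values count as about the same. And the remaining model: going from the gas phase to the SMD (solvation model based on density) continuum model of toluene at B3LYP-D3(BJ)/def2-SVP, in electronic energy, moves the barrier, counted from the separated molecules, by 0.6 kcal/mol: the two values count as about the same.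

Last, where the step leads. The step comes to a reaction energy of -58.3 kcal/mol at ωB97M-V/def2-TZVP//B3LYP-D3(BJ)/def2-SVP in the gas phase, in electronic energy, between the separate, relaxed molecules of the two sides. The blind forecast of -50.0 kcal/mol for the reaction energy in electronic energy between the separate, relaxed molecules of the two sides at ωB97M-V/def2-TZVP//B3LYP-D3(BJ)/def2-SVP in the gas phase came out 8.3 kcal/mol too high. Its path shows a reaction energy of -55.7 kcal/mol at ωB97M-V/def2-TZVP//B3LYP-D3(BJ)/def2-SVP in the gas phase, in electronic energy, between the minima at the two ends of the path. The same path also shows a reaction energy of -52.2 kcal/mol at B3LYP-D3(BJ)/def2-SVP in the gas phase, in electronic energy, between the minima at the two ends of the path.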